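Begin at the reactant end of the path, before any bond has started to change, with the reaction as drawn: `COC(OC)[CH2:5][OH:1].CC(C)[CH:8]=[O:4]>>COC(OC)[CH:5]=[O:1].CC(C)[CH2:8][OH:4]`. As drawn, from left to right, this step is an uncatalysed transfer of two hydrogens from an alcohol to a carbonyl group. On the left stand two neutral molecules. The alcohol is `COC(OC)[CH2:5][OH:1]`, and the carbonyl partner is the aldehyde `CC(C)[CH:8]=[O:4]`. In the alcohol, C5 is a methylene carbon: it carries O1, the hydrogen H5 and another hydrogen that has no label and stays where it is. O1 carries H1. The neighbour of C5 is a carbon bearing two methoxy groups and one hydrogen, an acetal carbon. In the aldehyde, C8 carries the double-bonded oxygen O4 and one unnamed hydrogen. The neighbour of C8 is a carbon bearing two methyl groups and one hydrogen, so an isopropyl group stands on the carbonyl carbon.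

Now the changes, read off the two sides of the equation. H5 moves from C5 to C8: H5-C5 breaks and H5-C8 forms. H1 moves from O1 to O4: O1-H1 breaks and H1-O4 forms. That makes two bonds that form and two that break. The two carbon-oxygen bonds change as well: C5-O1 rises to a double bond, and C8-O4 drops to a single bond. The carbon skeletons of both molecules stay untouched, and the methoxy groups and the isopropyl group pass through unchanged.

On the right the two molecules have swapped roles. The product `COC([CH:5]=[O:1])OC` is an aldehyde: C5 now carries the double-bonded oxygen O1 and keeps its unnamed hydrogen, and the acetal carbon remains its neighbour. The product `CC(C)[CH2:8][OH:4]` is an alcohol: C8 carries O4, the former H5 and its original hydrogen, O4 carries the former H1, and the isopropyl group remains in place. Each side of the equation therefore holds one alcohol and one aldehyde. What differs between the two sides is which carbon skeleton has which function: the acetal-bearing skeleton goes from alcohol to aldehyde, and the isopropyl-bearing skeleton goes from aldehyde to alcohol.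

At B3LYP-D3(BJ)/def2-SVP in the gas phase: electronic energies, counted from the complex of the two partners; a bond's progress is the share made of its change in Wiberg bond order between the path's two ends. The step has a barrier of 29.2 kcal/mol and a reaction energy of +2.9 kcal/mol. The saddle point in numbers: H5-C8 1.35 Å (bond order 0.44), H1-O4 1.17 Å (bond order 0.47), H5-C5 1.31 Å (bond order 0.48) and O1-H1 1.22 Å (bond order 0.41). 51%: so far, on the mean, the four forming and breaking bonds have come at the saddle point; over 40 steps of the class, computed alike, the median is 51%, and the middle eight tenths run from 47% to 54%: this step lies inside that span. These steps split at their median reaction energy, +5.8 kcal/mol: the less uphill half has its saddle points at a median of 50%, the other half at 53%: in this class the bonds have come less far at the saddle points of the less uphill steps; this step is of the less uphill half. Its class beside two others computed alike, in the order of their median reaction energies; each gives that median and the median of how far the bonds have come at the saddle points: an uncatalysed four-centre hydrosilylation of a carbonyl group, 32 steps: -36.1 kcal/mol, 42%; a 6 pi electrocyclic ring closure, 174 steps: -22.7 kcal/mol, 40%; this step's class, 40 steps: +5.8 kcal/mol, 51%. On a next step of this step's class allow for 4 points to either side of the class's median: eight of ten or more of its steps lie within that; less far the less uphill that next step is.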